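Student: When someone tells me "the barrier" of this step, which number do they mean?

Tutor: Take the bonds to be made and broken first, and read them from the drawing: `C/[C:8]([N:2]=[N+:6]=[N-:7])=[N:4]\c1ccc(-c2ccc(Br)cc2)cc1>>C[c:8]1[n:2][n:6][n:7][n:4]1-c1ccc(-c2ccc(Br)cc2)cc1`. N4-N7 forms, and it is the one new bond. No bond breaks outright. The computed bond orders change on three others: up for C8-N2, down for N4-C8 and N6-N7. The chain of nitrogens N2, N6 and N7 starts on C8, and its end atom N7 joins N4, the nitrogen that bears the aryl group, so a ring closes. The product holds a five-membered ring of one carbon and four nitrogens.

The step drawn here, read from left to right, is an azide-tetrazole ring closure.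

Now your question splits into several. How high does the saddle point stand above the open form? How far does that number move when the energy is of another kind? And how far does it move when the same structures go to another level?

Here is the convention we start from: barriers are counted from the minimum at the reactant end of the path; unless something else is named they are given in electronic energy, in the gas phase, at ωB97M-V/def2-TZVP//B3LYP-D3(BJ)/def2-SVP. On that footing the step has a barrier in electronic energy above the minimum at the reactant end of the path at ωB97M-V/def2-TZVP//B3LYP-D3(BJ)/def2-SVP in the gas phase that comes to 14.9 kcal/mol.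

Now go from one kind of energy to the next. With the zero-point term the step has a barrier in electronic energy with zero-point energy above the minimum at the reactant end of the path at ωB97M-V/def2-TZVP//B3LYP-D3(BJ)/def2-SVP in the gas phase that comes to 14.4 kcal/mol. The next kind brings a barrier in enthalpy above the minimum at the reactant end of the path at ωB97M-V/def2-TZVP//B3LYP-D3(BJ)/def2-SVP in the gas phase that comes to 13.9 kcal/mol. Then comes a barrier in free energy (harmonic, 1 atm) above the minimum at the reactant end of the path at ωB97M-V/def2-TZVP//B3LYP-D3(BJ)/def2-SVP in the gas phase that comes to 15.1 kcal/mol.

The treatment of low modes after Grimme gives each vibration an entropy between that of a harmonic oscillator and that of a free rotor, closer to the rotor the softer the vibration, while zero-point energy and enthalpy stay harmonic. With that treatment the step has a barrier in free energy (low modes after Grimme, 1 atm) above the minimum at the reactant end of the path at ωB97M-V/def2-TZVP//B3LYP-D3(BJ)/def2-SVP in the gas phase that comes to 14.9 kcal/mol.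

The standard state comes next. The harmonic route then gives a barrier in free energy (harmonic, 1 M) above the minimum at the reactant end of the path at ωB97M-V/def2-TZVP//B3LYP-D3(BJ)/def2-SVP in the gas phase that comes to 15.1 kcal/mol. The route with low modes after Grimme gives a barrier in free energy (low modes after Grimme, 1 M) above the minimum at the reactant end of the path at ωB97M-V/def2-TZVP//B3LYP-D3(BJ)/def2-SVP in the gas phase that comes to 14.9 kcal/mol.

Now hold the structures and change the level. Keeping the structures of the saddle point and of the minima on both sides as B3LYP-D3(BJ)/def2-SVP gave them, the barrier in electronic energy above the minimum at the reactant end of the path in the gas phase is 14.2 kcal/mol at B3LYP-D3(BJ)/def2-SVP, 12.2 kcal/mol at B3LYP-D3(BJ)/6-31G(d), 17.8 kcal/mol at M06-2X/def2-TZVP, 14.7 kcal/mol at PBE0-D3(BJ)/def2-TZVP and 14.9 kcal/mol at ωB97M-V/def2-TZVP. Set against the level of the geometry itself, going from B3LYP-D3(BJ)/def2-SVP to B3LYP-D3(BJ)/6-31G(d)//B3LYP-D3(BJ)/def2-SVP, in electronic energy in the gas phase, lowers the barrier, counted from the minimum at the reactant end of the path, by 2.0 kcal/mol. Next, going from B3LYP-D3(BJ)/def2-SVP to M06-2X/def2-TZVP//B3LYP-D3(BJ)/def2-SVP, in electronic energy in the gas phase, raises the barrier, counted from the minimum at the reactant end of the path, by 3.6 kcal/mol. Then, going from B3LYP-D3(BJ)/def2-SVP to PBE0-D3(BJ)/def2-TZVP//B3LYP-D3(BJ)/def2-SVP, in electronic energy in the gas phase, moves the barrier, counted from the minimum at the reactant end of the path, by 0.6 kcal/mol, which counts as about the same.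

Last, look at where the step leads. The path ends with a reaction energy in electronic energy between the minima at the two ends of the path at ωB97M-V/def2-TZVP//B3LYP-D3(BJ)/def2-SVP in the gas phase that comes to -18.0 kcal/mol. The geometry's own level reports a reaction energy in electronic energy between the minima at the two ends of the path at B3LYP-D3(BJ)/def2-SVP in the gas phase that comes to -11.6 kcal/mol.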